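`C[Se@@:9](=[O:7])[CH2:5]/[CH:4]=[CH:8]/c1ccccn1`

The ring in which the bonds change holds five atoms, Se9, C5, C4, C8 and O7, and the reaction is `C[Se@@:9](=[O:7])[CH2:5]/[CH:4]=[CH:8]/c1ccccn1>>C[Se:9][O:7][C@@H:8](c1ccccn1)[CH:4]=[CH2:5]`. The step drawn here, read from left to right, is a [2,3]-sigmatropic rearrangement of an allylic sulfoxide or selenoxide (the Mislow-Evans type).

Reading the two sides, C8-O7 forms and C5-Se9 breaks. Se9-O7 drops to a single bond, C4-C5 rises to a double bond, and C8-C4 drops to a single bond. The methyl group stays on selenium, and the pyridine ring stays on C8.

One saddle point lies between these two structures, and its height can be quoted as several numbers. How high is it, in which kind of energy, and counted from where?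

As a start, barriers are counted from the reactant at its lowest located minimum; unless something else is named they are given in electronic energy, in the gas phase, at ωB97M-V/def2-TZVP//B3LYP-D3(BJ)/def2-SVP. On that count the step has a barrier of 16.9 kcal/mol in electronic energy above the reactant at its lowest located minimum at ωB97M-V/def2-TZVP//B3LYP-D3(BJ)/def2-SVP in the gas phase.

Does the number move when the bare electronic energy gives way to other kinds of energy? With the zero point of the vibrations counted in, the step has a barrier of 16.3 kcal/mol in electronic energy with zero-point energy above the reactant at its lowest located minimum at ωB97M-V/def2-TZVP//B3LYP-D3(BJ)/def2-SVP in the gas phase. Enthalpy comes next, with a barrier of 16.0 kcal/mol in enthalpy above the reactant at its lowest located minimum at ωB97M-V/def2-TZVP//B3LYP-D3(BJ)/def2-SVP in the gas phase. The harmonic free energy gives a barrier of 16.7 kcal/mol in free energy (harmonic, 1 atm) above the reactant at its lowest located minimum at ωB97M-V/def2-TZVP//B3LYP-D3(BJ)/def2-SVP in the gas phase.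

The treatment of low modes after Grimme gives each vibration an entropy between that of a harmonic oscillator and that of a free rotor, closer to the rotor the softer the vibration, while zero-point energy and enthalpy stay harmonic. Treated this way, the step has a barrier of 16.6 kcal/mol in free energy (low modes after Grimme, 1 atm) above the reactant at its lowest located minimum at ωB97M-V/def2-TZVP//B3LYP-D3(BJ)/def2-SVP in the gas phase. Seen as a shift, going from electronic energy to free energy (low modes after Grimme, 1 atm) at B3LYP-D3(BJ)/def2-SVP in the gas phase moves the barrier, counted from the reactant at its lowest located minimum, by 0.3 kcal/mol, which counts as about the same.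

What does the standard state do? Taken at the molar standard state, the harmonic treatment gives a barrier of 16.7 kcal/mol in free energy (harmonic, 1 M) above the reactant at its lowest located minimum at ωB97M-V/def2-TZVP//B3LYP-D3(BJ)/def2-SVP in the gas phase. The treatment of low modes at that standard state gives a barrier of 16.6 kcal/mol in free energy (low modes after Grimme, 1 M) above the reactant at its lowest located minimum at ωB97M-V/def2-TZVP//B3LYP-D3(BJ)/def2-SVP in the gas phase.

From where is the barrier counted? This step starts from one molecule. The minimum at the reactant end of the path is a starting point of its own, and the climb from it is a barrier of 16.9 kcal/mol in electronic energy above the minimum at the reactant end of the path at ωB97M-V/def2-TZVP//B3LYP-D3(BJ)/def2-SVP in the gas phase.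

Where does the step lead? The step has a reaction energy of -12.1 kcal/mol in electronic energy between the minima at the two ends of the path at B3LYP-D3(BJ)/def2-SVP in the gas phase. It has a reaction energy of -11.0 kcal/mol in electronic energy between the minima at the two ends of the path at ωB97M-V/def2-TZVP//B3LYP-D3(BJ)/def2-SVP in the gas phase.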